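Take the drawing first, and read off the groups that sit on the atoms you are about to follow: `C[C:1](=[O:5])/[C:7](N)=[C:9](\C)O>>C[C:1]1=[C:7](N)[C:9](C)(O)[O:5]1`. A carbon-oxygen bond forms, a carbon-carbon single bond becomes a double bond, a carbon-carbon double bond becomes a single bond and a carbon-oxygen double bond becomes a single bond: this pattern the step shares with the other members of its class, steps that start from one molecule, all from a public data set, all recomputed alike. Of a structure only the changing bonds, and which of them have an atom in common, decide on membership; 9 non-hydrogen atoms is the largest member's size.

What do you have in the reactant? C1 is a ketone carbon: it carries a methyl group, is double-bonded to O5 and is joined to C7. C7 carries an amino group and is double-bonded to C9. C9 carries a methyl group and a hydroxyl group, which makes that end of the molecule an enol. So the amino group sits on the carbon next to the carbonyl, and the hydroxyl group on the far end of the carbon-carbon double bond.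

Which bond is new? C9-O5 forms, joining the carbonyl oxygen to the carbon with the hydroxyl group. C7-C9 drops to a single bond, C7-C1 rises to a double bond, and C1-O5 drops to a single bond. At the saddle point, the reacting atoms form a ring of four atoms.

And what do you get? The product holds a four-membered ring with O5 as its oxygen. C9 now bears its methyl and hydroxyl groups beside two ring bonds, and the new ring double bond links the methyl-bearing C1 to the amino-bearing C7.

The geometries come from B3LYP-D3(BJ)/def2-SVP; the barriers, electronic energies in the gas phase, count from the minimum at the reactant end of the path. Between B3LYP-D3(BJ)/def2-SVP and ωB97M-V/def2-TZVP this step's barrier moves by -3.5 kcal/mol: from 45.3 kcal/mol to 41.8 kcal/mol. Over 123 steps of the class, computed alike, that change has a median of -2.1 kcal/mol; its middle eight tenths run from -4.3 kcal/mol to -0.6 kcal/mol: this step lies inside that span. The class moves by -2.1 kcal/mol in the median, by less than its allowance; on a single step the median may help or not; for a next step computed alike expect the barrier at ωB97M-V/def2-TZVP within 2.2 kcal/mol of its barrier at B3LYP-D3(BJ)/def2-SVP plus the class's median: the sum lay that near in eight of ten or more of the steps counted. This step itself: 45.3 kcal/mol at B3LYP-D3(BJ)/def2-SVP against 41.8 kcal/mol at ωB97M-V/def2-TZVP, 3.5 kcal/mol apart; with the median added 43.2 kcal/mol, 1.4 kcal/mol apart: within the allowance. This step is itself among the 123 steps counted.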